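Reaction as drawn for the hydrogen member: `[CH2:1]=[CH:7][CH:9]=[CH2:3].Fc1ccc(C[CH:4]=[O:8])cc1>>Fc1ccc(C[C@H:4]2[CH2:1][CH:7]=[CH:9][CH2:3][O:8]2)cc1`. C1 and C3 are the two ends of the four-carbon chain, and in this member each is a plain methylene end. C4 is the aldehyde carbon, bearing a methylene that leads to a para-fluorophenyl ring, and O8 is its oxygen. Two bonds form, C1-C4 and C3-O8. C1-C7, C3-C9 and C4-O8 drop to single bonds and C7-C9 rises to a double bond. The product `Fc1ccc(C[C@H]2CC=CCO2)cc1` is a six-membered ring with one oxygen in it.

The nitro member keeps the aldehyde `[O:8]=[CH:4]Cc1ccc(F)cc1` and swaps one hydrogen on C1 for a nitro group: `[CH2:3]=[CH:9]/[CH:7]=[CH:1]/[N+](=O)[O-]`. That puts the change directly on an atom that gets a new bond, at the carbon end of C1-C4.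

The forecaster reasoned that the aldehyde was the electron-poor partner and that the diene had to supply the electrons. It reasoned that anything draining the ends of the diene should slow the cycloaddition. A nitro group on C1 would pull on the diene by induction and conjugation. The forecaster expected C1 to have less charge to donate into C4, and it thought the group stood at the worst possible place. The forecaster concluded that the hydrogen member would have the lower barrier, and it guessed a size for the gap between the two.

Energies now: what follows is electronic energy at ωB97M-V/def2-TZVP on geometries from B3LYP-D3(BJ)/def2-SVP in the gas phase, with each barrier counted from the separated molecules, wherever nothing else is named. The blind forecast that the hydrogen member would have the lower barrier does not hold: the barrier in electronic energy above the separated molecules at ωB97M-V/def2-TZVP//B3LYP-D3(BJ)/def2-SVP in the gas phase for the hydrogen member, 24.4 kcal/mol, is higher than that for the nitro member, 20.7 kcal/mol. As for the size of the split, the blind forecast of 3.0 kcal/mol for the gap by which the hydrogen member would lie below the other, both barriers taken in electronic energy above the separated molecules at ωB97M-V/def2-TZVP//B3LYP-D3(BJ)/def2-SVP in the gas phase, came out 6.7 kcal/mol too large. With the nitro group in place of the hydrogen on C1, the calculation has it that the barrier in electronic energy above the separated molecules at ωB97M-V/def2-TZVP//B3LYP-D3(BJ)/def2-SVP in the gas phase of the nitro member lies 3.7 kcal/mol below that of the hydrogen member.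

Next, the two transition states. By bond order is meant the Wiberg bond order in the IAO basis, by charge the IAO charge, at B3LYP-D3(BJ)/def2-SVP. The transition state is central in both members. The nitro group sits on C1, and the bond to ask about there is C1-C4: C1-C4 at the transition state of the hydrogen member, 2.02 Å, is shorter than that bond at the transition state of the nitro member, 2.11 Å. At the other end of the chain the new bond is C3-O8, and C3-O8 at the transition state of the hydrogen member, 2.06 Å, is longer than that bond at the transition state of the nitro member, 1.94 Å.

Now the charges on the reacting atoms, starting at the carbon that bears the nitro group: the charge on C1 at the transition state of the nitro member, -0.13 e, is more positive than that at the transition state of the hydrogen member, -0.29 e. At the far end of the chain, the charge on C3 at the transition state of the hydrogen member, -0.13 e, is more negative than that at the transition state of the nitro member, -0.09 e. On the aldehyde side, the charge on C4 at the transition state of the hydrogen member, 0.17 e, and that at the transition state of the nitro member, 0.19 e, are about the same, and the charge on O8 at the transition state of the hydrogen member, -0.46 e, is more negative than that at the transition state of the nitro member, -0.42 e.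

Where the step ends: the hydrogen member comes to a reaction energy for the hydrogen member of -28.5 kcal/mol in electronic energy between the separate, relaxed molecules of the two sides at ωB97M-V/def2-TZVP//B3LYP-D3(BJ)/def2-SVP in the gas phase. The nitro member comes to a reaction energy for the nitro member of -27.5 kcal/mol in electronic energy between the separate, relaxed molecules of the two sides at ωB97M-V/def2-TZVP//B3LYP-D3(BJ)/def2-SVP in the gas phase.

A second pair of barriers: the barrier in electronic energy above the separated molecules at B3LYP-D3(BJ)/def2-SVP in the gas phase for the nitro member, 13.6 kcal/mol, is lower than that for the hydrogen member, 17.7 kcal/mol.

Does the C3-O8 distance at the transition state go along with the barrier?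

In this pair the lower barrier in electronic energy above the separated molecules at ωB97M-V/def2-TZVP//B3LYP-D3(BJ)/def2-SVP in the gas phase goes with the shorter C3-O8 distance at the transition state.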